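At the reactant end of the path stand two separate molecules, and the step as drawn is `[CH2:4]=[S+:3][O-:2].C[C:5]#[C:7]CO>>C[C:5]1=[C:7](CO)[CH2:4][S:3][O:2]1`. The sulfine is a chain of three heavy atoms: the methylene carbon C4 is double-bonded to S3, which bears a formal positive charge, and S3 is singly bonded to O2, which bears a formal negative charge. The alkyne has a triple bond between C5 and C7. C5 carries a methyl group and C7 carries a hydroxymethyl group.

The step drawn here, read from left to right, is a 1,3-dipolar cycloaddition of a sulfine (a thiocarbonyl oxide) to an alkyne.

The drawing on the right of the arrow shows what must change. C4 and O2 are the two ends of the chain. C4-C7 forms, O2-C5 forms, and a ring of five atoms closes through C5, C7, C4, S3 and O2. C4 ends up on the carbon with the hydroxymethyl group, and O2 ends up on the carbon with the methyl group. C4-S3 drops to a single bond. C7-C5 is drawn as a double bond in the ring, and S3 and O2 carry no formal charge there.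

The drawing leaves open the height of the climb and the place of the transition state. Energies and bond orders have to come from the calculation.

The setting, unless another is named: electronic energy, B3LYP-D3(BJ)/def2-SVP, the gas phase, with a barrier measured from the complex of the two partners. The bond orders are of Wiberg's kind, in the IAO basis.

How far apart do C4 and C7, and O2 and C5, stand near the start of the stretch in which the bonds change, and what energy goes with that point? 3% of the way along the stretch of the path in which the bonds change, the electronic energy at B3LYP-D3(BJ)/def2-SVP in the gas phase lies 13.0 kcal/mol above the complex of the two partners; C4-C7 measures 2.60 Å (bond order 0.07), O2-C5 measures 2.58 Å (0.06).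

Where along that stretch does the transition state lie? The transition state comes at 33% of the stretch of the path in which the bonds change. Judged by how far the bond changes have come at the transition state, 29% on average (under 40% early, over 60% late), the transition state is early; the per cent of the stretch says where it lies on the way, which is another measure.

How high does the transition state stand? The calculation gives a barrier of 20.6 kcal/mol above the complex of the two partners, in electronic energy at B3LYP-D3(BJ)/def2-SVP in the gas phase. Beside it stands a barrier of 26.5 kcal/mol above the complex of the two partners, in electronic energy at ωB97M-V/def2-TZVP//B3LYP-D3(BJ)/def2-SVP in the gas phase.

Past the transition state, what do C4-C7 and O2-C5 measure, and where does the energy stand? 50% of the way along the stretch of the path in which the bonds change, the electronic energy at B3LYP-D3(BJ)/def2-SVP in the gas phase lies 15.0 kcal/mol above the complex of the two partners; C4-C7 measures 1.88 Å (bond order 0.67), O2-C5 measures 2.16 Å (0.44). From the point at 50% of that stretch the energy has 70.9 kcal/mol yet to fall to the minimum at the product end of the path. The step as a whole has a reaction energy of -55.9 kcal/mol between the minima at the two ends of the path, in electronic energy at B3LYP-D3(BJ)/def2-SVP in the gas phase. The def2-SVP basis is too small for the bonds of oxidised sulfur. This step's reaction energy is better taken from ωB97M-V/def2-TZVP, which on the same geometries gives -46.2 kcal/mol.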